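Question: what happens along the path of `C/[N+:3]([O-:8])=[CH:2]/c1ccccc1F.FC(F)[C:5]#[CH:7]>>C[N:3]1[O:8][C:5](C(F)F)=[CH:7][C@H:2]1c1ccccc1F`, where does its transition state lie, and how high is its barrier?

Answer: two bonds have to be made, C2-C7 and O8-C5. As drawn, nothing breaks outright, but two existing bonds change in the drawing: C2-N3 drops to a single bond, and C7-C5 drops to a double bond. One partner is `C/[N+:3]([O-:8])=[CH:2]/c1ccccc1F`. In it N3 bears a methyl group and a formal positive charge, O8 bears a formal negative charge, and C2 carries one hydrogen and an ortho-fluorophenyl ring. The atoms C2, N3 and O8 form a chain of three. The other partner is `FC(F)[C:5]#[CH:7]`, in which C7 is the terminal carbon with its hydrogen and C5 bears the difluoromethyl group. The two ends of the chain go to the two ends of that triple bond: C2 goes to the terminal C7, and O8 goes to C5, the carbon with the difluoromethyl group.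

The product is `C[N:3]1[O:8][C:5](C(F)F)=[CH:7][C@H:2]1c1ccccc1F`, and it holds a five-membered ring. In that ring the difluoromethyl group stands on C5, next to O8, and the ortho-fluorophenyl ring stands on C2, next to N3. C2 now carries four different groups, and the drawing gives it a defined configuration. The formal charges on N3 and O8 are gone, and all atoms of both partners end up in this one molecule.

As drawn, from left to right, this step is a 1,3-dipolar cycloaddition of a nitrone to an alkyne.

By bond order is meant the Wiberg bond order in the IAO basis. What follows is electronic energy at B3LYP-D3(BJ)/def2-SVP in the gas phase, with each barrier counted from the complex of the two partners, wherever nothing else is named.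

The distances to watch on the path are those of C2-C7 and O8-C5: at 24% of the stretch of the path in which the bonds change, the electronic energy at B3LYP-D3(BJ)/def2-SVP in the gas phase is 14.2 kcal/mol above the complex of the two partners, with C2-C7 at 2.42 Å (bond order 0.14), O8-C5 at 2.27 Å (0.14).

Where does the transition state lie? The transition state is reached at 43% of the stretch of the path in which the bonds change.

How high does it stand? The saddle point has a barrier of 18.1 kcal/mol in electronic energy above the complex of the two partners at B3LYP-D3(BJ)/def2-SVP in the gas phase. Beside this figure stands a barrier of 18.7 kcal/mol in electronic energy above the complex of the two partners at ωB97M-V/def2-TZVP//B3LYP-D3(BJ)/def2-SVP in the gas phase.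

How far have the bond changes come at that saddle point? Judged by how far the bond changes have come at the transition state, 33% on average (under 40% early, over 60% late), the transition state is early; the per cent of the stretch says where it lies on the way, which is another measure. Along the path the bonds change in one stage.

Back at C2-C7 and O8-C5 on the far side of the saddle point, at 98% of the stretch of the path in which the bonds change, the electronic energy at B3LYP-D3(BJ)/def2-SVP in the gas phase is 23.8 kcal/mol below the complex of the two partners, with C2-C7 at 1.58 Å (bond order 0.94), O8-C5 at 1.44 Å (0.97).

The path goes on beyond the point at 98% of that stretch: the energy there is still 13.0 kcal/mol above the minimum at the product end of the path. The step has a reaction energy of -36.8 kcal/mol in electronic energy between the minima at the two ends of the path at B3LYP-D3(BJ)/def2-SVP in the gas phase.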